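`N#CCC1CC[C:1](=[O+:4][O-:5])CC1`

Notes to self: what "the barrier" means for one saddle point.

Start with the drawing. A six-membered carbocycle carries a methylene with a cyano group on one ring carbon. Across the ring from that carbon stands C1, which is double-bonded to O4. O4 carries the positive formal charge and is bonded to O5, which carries the negative one.

As drawn, the step runs `N#CCC1CC[C:1](=[O+:4][O-:5])CC1>>N#CCC1CC[C:1]2(CC1)[O:4][O:5]2`. As drawn, from left to right, this step is a closure of a carbonyl oxide to a dioxirane. C1-O5 forms, and C1-O4 drops to a single bond. The product keeps both oxygens on C1, bonded to each other, in a new ring.

Now the questions to keep apart. How high is the saddle point above the reactant? From which point is that height counted? How far does the number move when the level changes on fixed geometries, and when a solvent model is switched on?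

Convention first: unless something else is named, barriers are counted from the reactant at its lowest located minimum and given in electronic energy, in the gas phase, at ωB97M-V/def2-TZVP//B3LYP-D3(BJ)/def2-SVP. Up to the saddle point, the calculation gives a barrier of 18.9 kcal/mol in electronic energy above the reactant at its lowest located minimum at ωB97M-V/def2-TZVP//B3LYP-D3(BJ)/def2-SVP in the gas phase.

One molecule stands on the left of the reaction, so the count starts from that one species. The minimum at the reactant end of the path is a starting point of its own, and from there the path has a barrier of 18.9 kcal/mol in electronic energy above the minimum at the reactant end of the path at ωB97M-V/def2-TZVP//B3LYP-D3(BJ)/def2-SVP in the gas phase.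

Next, the level, with the structures held fixed: with the saddle point and the minima on both sides kept as optimised at B3LYP-D3(BJ)/def2-SVP, the barrier in electronic energy above the reactant at its lowest located minimum in the gas phase comes to 21.6 kcal/mol at B3LYP-D3(BJ)/def2-SVP, 20.2 kcal/mol at B3LYP-D3(BJ)/6-31G(d), 20.6 kcal/mol at B3LYP-D3(BJ)/def2-TZVP, 21.8 kcal/mol at ωB97X-D/6-311+G(d,p) and 18.9 kcal/mol at ωB97M-V/def2-TZVP. Each of these can also be held against the level of the geometry. Set against B3LYP-D3(BJ)/def2-SVP, B3LYP-D3(BJ)/6-31G(d)//B3LYP-D3(BJ)/def2-SVP lowers the barrier, counted from the reactant at its lowest located minimum, by 1.4 kcal/mol; both barriers are in electronic energy in the gas phase. A second such pair runs like this: set against B3LYP-D3(BJ)/def2-SVP, ωB97X-D/6-311+G(d,p)//B3LYP-D3(BJ)/def2-SVP moves the barrier, counted from the reactant at its lowest located minimum, by 0.2 kcal/mol: the two values count as about the same; both barriers are in electronic energy in the gas phase.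

Solvent comes last, as four shifts: two solvents, each under two continuum models. For the first solvent, going from the gas phase to a conductor-like polarizable continuum model of acetonitrile at B3LYP-D3(BJ)/def2-SVP, in electronic energy, moves the barrier, counted from the reactant at its lowest located minimum, by 0.9 kcal/mol: the two values count as about the same, and going from the gas phase to the SMD (solvation model based on density) continuum model of acetonitrile at B3LYP-D3(BJ)/def2-SVP, in electronic energy, moves the barrier, counted from the reactant at its lowest located minimum, by 0.9 kcal/mol: the two values count as about the same. For the second solvent, going from the gas phase to a conductor-like polarizable continuum model of toluene at B3LYP-D3(BJ)/def2-SVP, in electronic energy, moves the barrier, counted from the reactant at its lowest located minimum, by 0.4 kcal/mol: the two values count as about the same, and going from the gas phase to the SMD (solvation model based on density) continuum model of toluene at B3LYP-D3(BJ)/def2-SVP, in electronic energy, moves the barrier, counted from the reactant at its lowest located minimum, by 0.5 kcal/mol: the two values count as about the same.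

Where does the step lead? The step has a reaction energy of -21.4 kcal/mol in electronic energy between the minima at the two ends of the path at B3LYP-D3(BJ)/def2-SVP in the gas phase. The closure has a reaction energy of -26.1 kcal/mol in electronic energy between the minima at the two ends of the path at ωB97M-V/def2-TZVP//B3LYP-D3(BJ)/def2-SVP in the gas phase.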